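Let us start from what stands on the board. The reactant is `[H]/N=[C:4]([N:9]=[O:2])/[CH:8]=C/N`. C4 is an imine carbon: it bears the doubly bonded imine nitrogen with its hydrogen, the nitroso nitrogen N9, and the vinyl carbon C8. N9 is doubly bonded to O2. C8 is one end of a carbon-carbon double bond whose other end bears an amino group. The product is `[NH+]#[C:4][N:9]([O-:2])/[CH:8]=C/N`. There C8 sits on N9, O2 is drawn with a negative charge, and C4 keeps N9 and a triply bonded, positively charged nitrogen. So the vinyl group moves from C4 to its neighbour N9. C8-N9 forms. C4-C8 breaks. The three atoms C4, C8 and N9 make up the ring at the transition state, and O2 stands outside it.

What would one expect from the drawing alone? The forecaster reasoned that the amino group pushes electron density onto C8. It reasoned that N9 is an electrophile whose oxygen can take up the displaced electrons. The forecaster therefore expected C8 to swing toward N9 and bind there while the old bond to C4 was still largely intact. Cleavage and electronic reorganisation should then come as a separate second phase, so the forecaster pictured two stages through one transition state. For the height, the forecaster thought that reaching the bridged arrangement and separating charge should cost energy, and it reasoned that the migrating carbon and the oxygen sink would keep the cost from becoming extreme. As to position, the forecaster judged the transition state to be central.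

Now we walk along the computed path, and we need two conventions for that. On the energies, what follows is electronic energy at B3LYP-D3(BJ)/def2-SVP in the gas phase wherever nothing else is named, with each barrier counted from the minimum at the reactant end of the path. On the bonds, bond orders are Wiberg bond orders in the IAO basis and charges are IAO charges.

We look at the start of the stretch, at where C8 stands relative to its two partners: at 1% of the stretch of the path in which the bonds change the electronic energy at B3LYP-D3(BJ)/def2-SVP in the gas phase is 12.7 kcal/mol above the minimum at the reactant end of the path, with C8-N9 at 2.45 Å (bond order 0.03), C4-C8 at 1.47 Å (1.04).

Next we go to the top. The climb comes out as a barrier of 60.0 kcal/mol in electronic energy above the minimum at the reactant end of the path at B3LYP-D3(BJ)/def2-SVP in the gas phase. On the same geometries, the second level gives a barrier of 62.9 kcal/mol in electronic energy above the minimum at the reactant end of the path at ωB97M-V/def2-TZVP//B3LYP-D3(BJ)/def2-SVP in the gas phase. Now the height against what was said beforehand: the blind forecast of 32.0 kcal/mol for the barrier in electronic energy above the minimum at the reactant end of the path at B3LYP-D3(BJ)/def2-SVP in the gas phase came out 28.0 kcal/mol too low.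

Where on the stretch does this top lie? In the calculation, the transition state lies at 68% of the stretch of the path in which the bonds change. The blind forecast that the transition state would be central does not hold: judged by how far the bond changes have come, the transition state is late.

How do the two bonds of the ring stand there? By the bond orders, C8-N9 is further along than C4-C8 at the transition state. As for the sequence along the whole path, the blind forecast that C8-N9 would change before C4-C8 along the path stays open: the calculation does not settle it.

Then the question of phases. The forecast that the path would run in two stages does not hold: along the path the bonds change in one stage.

What remains is the product end, where we look once more at the distances from C8 to N9 and to C4, and at the energy left in the molecule: at 99% of the stretch of the path in which the bonds change the electronic energy at B3LYP-D3(BJ)/def2-SVP in the gas phase is 36.0 kcal/mol above the minimum at the reactant end of the path, with C8-N9 at 1.45 Å (bond order 0.93), C4-C8 at 2.21 Å (0.05).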